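What could a forecaster see of this step, and what stayed hidden from it? The structures, the bonds that change, the level and the medium were in view, while every number of the calculation was out of view. The reaction as drawn is `C[C:7](C)=[CH:4]N.[H]/N=[C:9](\C)[NH2:2]>>[H]/N=[C:9](\C)[C@@H:4](N)[C:7](C)(C)[NH2:2]`. Partner A is `[H]/N=[C:9](\C)[NH2:2]`, which bears N2 and C9, and partner B is `C[C:7](C)=[CH:4]N`, which bears C4 and C7.

Start with the drawing. C4 bears an amino group and is doubly bonded to C7, and C7 bears two methyl groups. C9 bears a methyl group, N2 and a second nitrogen, to which it is doubly bonded. On the way to the product, C9-C4 forms, N2-C7 forms, C9-N2 breaks, and C7-C4 drops to a single bond. The second nitrogen stays on C9, and the amino group stays on C4. The atoms C9, N2, C7 and C4 make up the ring of four atoms at the transition state. Two things have to be known, then: what this exchange costs, and where each bond stands at the top of the climb.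

The forecaster reasoned that a ring of four atoms would be poorly arranged for orbital overlap. It reasoned that the conjugated carbon-nitrogen bond at C9 would be strong and that its rupture would cost a lot. The forecaster concluded that these two costs would combine in the barrier. It judged that the new bonds would leave the step roughly balanced in energy or mildly uphill. That balance should place the transition state near the middle of the path. There C9-C4 should be partly formed, and C9-N2 should be stretched beyond its resting length yet still present.

Is this one event or several? Along the path the bonds change in one stage, and the saddle point carries a single imaginary frequency of 543i cm-1. Which motions make up that mode? Of the stretching of the three forming and breaking bonds in the imaginary mode, N2-C7 makes up 55%. Of the stretching of the three forming and breaking bonds in the imaginary mode, C9-C4 makes up 43%. Of the stretching of the three forming and breaking bonds in the imaginary mode, C9-N2 makes up 2%.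

How high is the saddle point? A convention has to come before any height: energies are given in electronic energy at M06-2X/def2-TZVP//B3LYP-D3(BJ)/def2-SVP in the gas phase, unless something else is named, and a barrier is counted from the separated molecules. With the saddle point and the minima on both sides kept as optimised at B3LYP-D3(BJ)/def2-SVP, the barrier in electronic energy above the separated molecules in the gas phase comes to 53.0 kcal/mol at B3LYP-D3(BJ)/def2-SVP, 57.0 kcal/mol at ωB97M-V/def2-TZVP and 59.0 kcal/mol at M06-2X/def2-TZVP. The blind forecast of 42.0 kcal/mol for the barrier in electronic energy above the separated molecules at M06-2X/def2-TZVP//B3LYP-D3(BJ)/def2-SVP in the gas phase was 17.0 kcal/mol too low.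

What goes into that climb? Next comes the price of bending each partner: the electronic distortion energy of partner A at B3LYP-D3(BJ)/def2-SVP in the gas phase, 31.0 kcal/mol, is larger than that of partner B, 25.4 kcal/mol. The two distorted partners then meet with an electronic interaction energy of -3.5 kcal/mol between the two distorted partners at the transition state at B3LYP-D3(BJ)/def2-SVP in the gas phase.

In which direction does electron density travel? The frontier orbitals offer two pairings, and the gap from the HOMO of partner A to the LUMO of partner B at B3LYP-D3(BJ)/def2-SVP, 7.6 eV, is larger than the gap from the HOMO of partner B to the LUMO of partner A at B3LYP-D3(BJ)/def2-SVP, 6.1 eV. Reading density needs a scheme: the charges are IAO charges and the bond orders are of Wiberg's kind, in the IAO basis, at B3LYP-D3(BJ)/def2-SVP. In the calculation, partner B has given up 0.13 e of charge at the transition state, and partner A has taken up 0.13 e of charge at the transition state. At C7 the optimised structures have -0.06 e on C7 at the reactant end of the path and 0.19 e on C7 at the transition state. At C4 they have -0.05 e on C4 at the reactant end of the path and -0.12 e on C4 at the transition state.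

What of the lengths? For the carbon-carbon bond being made, the computed path has a C9-C4 distance of 1.54 Å at the product end of the path and a C9-C4 distance of 1.86 Å at the transition state. The forecast of 2.15 Å for C9-C4 was 0.29 Å too long. Turning to the bond that breaks, the path has a C9-N2 distance of 1.37 Å at the reactant end of the path and a C9-N2 distance of 1.51 Å at the transition state. The forecast of 1.95 Å for C9-N2 was 0.44 Å too long. The other new bond shows an N2-C7 distance of 1.47 Å at the product end of the path and an N2-C7 distance of 1.99 Å at the transition state.

Lengths alone leave open how much bonding is present at the saddle point, and bond orders speak to that. The bond order of N2-C7 at the transition state, 0.42, is smaller than that of C9-C4, 0.56. The bond that breaks has a C9-N2 bond order of 0.89 at the transition state, and the old double bond has a C7-C4 bond order of 1.14.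

How far has each bond come? C9-C4 has made 58% of its change in bond order. N2-C7 has made 42% of its change in bond order. C9-N2 has made 25% of its change in bond order. On average the three forming and breaking bonds stand at 42% of their change in bond order. The blind forecast that the transition state would be central holds: this is a central transition state.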